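`C[C:8]1(C)[O:7][CH:9]=[C:4]1c1cccc(F)c1>>C[C:8](C)=[C:4](c1cccc(F)c1)[CH:9]=[O:7]`

`CCC(=O)[C:4]1=[CH:9][O:7][C:8]1(C)C>>CCC(=O)[C:4]([CH:9]=[O:7])=[C:8](C)C`

As drawn, from left to right, either reaction is a four-electron ring opening of a 2H-oxete.

In both reactions the reacting core is the same. Each starting molecule is a ring of four atoms, one oxygen and three carbons, with one carbon-carbon double bond in the ring. O7 is the ring oxygen, joined to C8 and to C9. C8 carries two methyl groups, C9 carries a hydrogen, and the ring double bond joins C9 to C4. One bond breaks: O7-C8 goes, and the ring opens. In the same step O7-C9 rises to a double bond, C4-C8 rises to a double bond and C9-C4 drops to a single bond. The one group that is changed sits on C4, an end of the ring double bond and the direct neighbour of C8, the carbon that gives up its bond to O7. The 3-fluorophenyl member has a benzene ring on C4, with a fluorine meta to that bond. The propanoyl member has a ketone carbonyl on C4, with an ethyl group on its far side. Both products are open chains: C9 and O7 make an aldehyde group on C4, and C4 is double-bonded to C8, which keeps its two methyl groups. The changed group stays on C4 in each product.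

Every barrier below is an electronic energy at B3LYP-D3(BJ)/def2-SVP; either member's barrier starts from the reactant at its lowest located minimum; a gap is called only where it is larger than 1.0 kcal/mol; the geometries come from the gas phase for both media.

The 3-fluorophenyl member's barrier stands at 24.3 kcal/mol and the propanoyl member's at 19.7 kcal/mol in the gas phase; the propanoyl member's is the lower by 4.6 kcal/mol.

The barriers in a conductor-like polarizable continuum model of toluene are 23.2 kcal/mol for the 3-fluorophenyl member and 18.7 kcal/mol for the propanoyl member; between the two lies a gap of 4.5 kcal/mol, the propanoyl member being the lower.

Between the gas phase and the conductor-like model of toluene the two barriers move by -1.1 kcal/mol (the 3-fluorophenyl member) and -1.0 kcal/mol (the propanoyl member); taken as the propanoyl member's barrier less the 3-fluorophenyl member's, the gap is -4.6 kcal/mol in the gas phase and -4.5 kcal/mol in the conductor-like model of toluene, a move of 0.1 kcal/mol.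

For the 368 pairs counted in this class, which 264 reactions make up, the same change of medium moves a barrier by 1.0 kcal/mol in the median and a pair's gap by 0.2 kcal/mol, sizes without sign; eight of ten gaps move by 0.5 kcal/mol or less; the order that is called in the gas phase, in 296 pairs, stands in the conductor-like model of toluene in 289, is turned round in none and is too close to call in 7; this pair is one of those counted.

For a further pair of this class, the gap in the conductor-like model of toluene is usually found within 0.5 kcal/mol of the gap in the gas phase; against a gap's 0.2 kcal/mol, a barrier's own median move is 1.0 kcal/mol: twice as much or more; these numbers are on the change of medium alone, not on how true the continuum model is.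

With 0.1 kcal/mol, the move of this pair's gap lies within the 0.5 kcal/mol that eight of ten keep; the order of the two holds, with the propanoyl member the lower in the gas phase as in the conductor-like model of toluene.

How often such an estimate holds was counted on some computed cases of the class; for further cases it may hold less often.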